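Notes on two rearrangements, the methoxy member and then the 4-methoxyphenyl member.

`CO/[CH:1]=[CH:8]/[O:5][CH2:6][C:4]#[CH:9]>>CO[C@H:1]([CH:9]=[C:4]=[CH2:6])[CH:8]=[O:5]`

`COc1ccc(/[CH:1]=[CH:8]/[O:5][CH2:6][C:4]#[CH:9])cc1>>COc1ccc([C@H:1]([CH:9]=[C:4]=[CH2:6])[CH:8]=[O:5])cc1`

Read from left to right, both reactions drawn here are of one class: each is a propargyl Claisen-type [3,3]-sigmatropic rearrangement to an allene.

The one change between the two structures is the group on C1: a methoxy group in the methoxy member, a 4-methoxyphenyl group in the 4-methoxyphenyl member. Each reactant is an ether around O5. On one side O5 carries C8, which is double-bonded to C1; on the other it carries the methylene C6, joined to C4, and C4 is triple-bonded to the terminal C9. In both members the new bond C1-C9 forms and O5-C6 breaks in the same step, and the reacting atoms form a ring of six atoms at the transition state. The drawn bonds shift along the chain: C8-O5 rises to a double bond, C6-C4 rises to a double bond, C1-C8 drops to a single bond, C4-C9 drops to a double bond. The group stands directly on C1, one end of the new bond. In the methoxy member its oxygen is bonded to C1; in the 4-methoxyphenyl member a ring carbon is, with the methoxy group para to it on the benzene ring. Each product is an aldehyde, with C8 as the carbonyl carbon and O5 as its oxygen. C1 now holds the group, C8, a hydrogen and C9, which is the end of the allene C9-C4-C6.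

Every barrier below is an electronic energy at B3LYP-D3(BJ)/def2-SVP; no lower barrier is named where the two lie within 1.0 kcal/mol; a barrier means, for both members, the height above the reactant at its lowest located minimum; no structure is optimised anew in the solvent model: the geometries are the gas-phase ones.

For the methoxy member the barrier in the gas phase is 23.7 kcal/mol, for the 4-methoxyphenyl member it is 26.2 kcal/mol; the gap is 2.5 kcal/mol, and the lower barrier is the methoxy member's.

In a conductor-like polarizable continuum model of acetonitrile one finds a barrier of 24.2 kcal/mol for the methoxy member and of 27.1 kcal/mol for the 4-methoxyphenyl member; the methoxy member's is the lower by 2.9 kcal/mol.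

Set against the gas phase, the conductor-like model of acetonitrile moves the methoxy member's barrier by +0.5 kcal/mol and the 4-methoxyphenyl member's by +0.9 kcal/mol; the gap between the two, counted as the 4-methoxyphenyl member's barrier less the methoxy member's, changes from +2.5 kcal/mol to +2.9 kcal/mol, by 0.4 kcal/mol.

Over 79 counted pairs, made of 54 reactions of this class, a single barrier moves by a median of 0.5 kcal/mol, the gap of a pair by a median of 0.4 kcal/mol, signs left aside; eight of ten gaps keep within 0.7 kcal/mol; of the 64 pairs whose gap is called in the gas phase, the order is kept in the conductor-like model of acetonitrile by 62, turned round by none and too close to call for 2; this pair is one of those counted.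

If a further pair of this class is in question, carry the gap over from the gas phase to the conductor-like model of acetonitrile unchanged and allow 0.7 kcal/mol, which covers eight cases of ten; a barrier by itself moves by 0.5 kcal/mol in the median, more than a gap (0.4 kcal/mol) but less than twice as far; these numbers leave aside how near the continuum model comes to the truth.

For this pair the gap's move is 0.4 kcal/mol: within the 0.7 kcal/mol of eight in ten; and the order stands: the lower barrier is the methoxy member's in the gas phase and in the conductor-like model of acetonitrile.

How often such an estimate holds was counted on some computed cases of the class; for further cases it may hold less often.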